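Notes to self on this step: start with the groups on the reacting atoms of `CO/[CH:6]=[CH:9]/COC/[CH:2]=[C:5](\C(F)(F)F)[CH:4]=[CH2:8]>>CO[C@H:6]1[CH2:8][CH:4]=[C:5](C(F)(F)F)[C@H:2]2COC[C@@H:9]21`. C6 carries a methoxy group and is double-bonded to C9. C9 is tied through a methylene, an ether oxygen and a second methylene to C2, so the tether between the two reacting units has three atoms. C2 is double-bonded to C5, C5 carries the trifluoromethyl group, and C5 is joined to C4, which is double-bonded to the terminal carbon C8.

As drawn, from left to right, this step is an intramolecular Diels-Alder reaction.

C8-C6 forms and C2-C9 forms. C6-C9 drops to a single bond, C8-C4 drops to a single bond, C5-C2 drops to a single bond, and C4-C5 rises to a double bond. The product as drawn holds a six-membered carbocycle fused to a five-membered ring that contains the ether oxygen. The saddle point in question is the trans one.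

From the structures one would expect the trifluoromethyl group to pull electron density out of the diene and the methoxy group to push density into the dienophile. The forecaster reasoned that this would keep the frontier orbital gap small and help the bond formation. It reasoned that the short tether would make the required approach costly, and that the trans arrangement would pay more for it. The forecaster mistakenly expected the inner trifluoromethyl group to work against the s-cis form that the diene would need, though a bulky group in that position crowds the s-trans form and tends to make the s-cis form easier to reach. It judged the barrier from these opposing effects. For the overall energy, the forecaster reasoned that two pi bonds would turn into two sigma bonds and that the new ring fusion would take back a part of the gain.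

Now the height of the climb. Convention for these notes: energies are given in electronic energy at ωB97M-V/def2-TZVP//B3LYP-D3(BJ)/def2-SVP in the gas phase, unless something else is named, and a barrier is counted from the reactant at its lowest located minimum. For the trans saddle point the calculation arrives at a barrier of 26.7 kcal/mol in electronic energy above the reactant at its lowest located minimum at ωB97M-V/def2-TZVP//B3LYP-D3(BJ)/def2-SVP in the gas phase. The blind forecast of 24.0 kcal/mol for the barrier in electronic energy above the reactant at its lowest located minimum at ωB97M-V/def2-TZVP//B3LYP-D3(BJ)/def2-SVP in the gas phase lies 2.7 kcal/mol under the calculated value.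

Next, keep the geometries and change the method: the barrier in electronic energy above the reactant at its lowest located minimum in the gas phase, always with the saddle point and the minima on both sides as optimised at B3LYP-D3(BJ)/def2-SVP, comes to 21.9 kcal/mol at B3LYP-D3(BJ)/def2-SVP, 25.5 kcal/mol at B3LYP/6-31G(d), 24.5 kcal/mol at M06-2X/6-31G(d), 27.3 kcal/mol at ωB97X-D/def2-TZVP and 26.7 kcal/mol at ωB97M-V/def2-TZVP. Against the geometry's own numbers, in electronic energy in the gas phase, the change from B3LYP-D3(BJ)/def2-SVP to B3LYP/6-31G(d)//B3LYP-D3(BJ)/def2-SVP raises the barrier, counted from the reactant at its lowest located minimum, by 3.6 kcal/mol. Second comparison: in electronic energy in the gas phase, the change from B3LYP-D3(BJ)/def2-SVP to M06-2X/6-31G(d)//B3LYP-D3(BJ)/def2-SVP raises the barrier, counted from the reactant at its lowest located minimum, by 2.6 kcal/mol. Third comparison: in electronic energy in the gas phase, the change from B3LYP-D3(BJ)/def2-SVP to ωB97X-D/def2-TZVP//B3LYP-D3(BJ)/def2-SVP raises the barrier, counted from the reactant at its lowest located minimum, by 5.5 kcal/mol.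

Last on the barrier comes the medium. Going from the gas phase to a conductor-like polarizable continuum model of acetonitrile at B3LYP-D3(BJ)/def2-SVP, in electronic energy, lowers the barrier, counted from the reactant at its lowest located minimum, by 1.3 kcal/mol. Staying with that solvent, going from the gas phase to the SMD (solvation model based on density) continuum model of acetonitrile at B3LYP-D3(BJ)/def2-SVP, in electronic energy, lowers the barrier, counted from the reactant at its lowest located minimum, by 1.6 kcal/mol. Turning to the other solvent, going from the gas phase to a conductor-like polarizable continuum model of toluene at B3LYP-D3(BJ)/def2-SVP, in electronic energy, moves the barrier, counted from the reactant at its lowest located minimum, by 0.7 kcal/mol, which counts as about the same. With its second model, going from the gas phase to the SMD (solvation model based on density) continuum model of toluene at B3LYP-D3(BJ)/def2-SVP, in electronic energy, moves the barrier, counted from the reactant at its lowest located minimum, by 0.7 kcal/mol, which counts as about the same.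

Now where the step leads. The step has a reaction energy of -32.5 kcal/mol in electronic energy between the minima at the two ends of the path at B3LYP-D3(BJ)/def2-SVP in the gas phase. The step shows a reaction energy of -37.1 kcal/mol in electronic energy between the minima at the two ends of the path at ωB97M-V/def2-TZVP//B3LYP-D3(BJ)/def2-SVP in the gas phase. The calculation gives a reaction energy of -39.1 kcal/mol in electronic energy between the separate, relaxed molecules of the two sides at ωB97M-V/def2-TZVP//B3LYP-D3(BJ)/def2-SVP in the gas phase. The blind forecast of -38.0 kcal/mol for the reaction energy in electronic energy between the separate, relaxed molecules of the two sides at ωB97M-V/def2-TZVP//B3LYP-D3(BJ)/def2-SVP in the gas phase lies 1.1 kcal/mol over the calculated value and counts as a hit.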